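`C[c:4]1[cH:9]c(N)[nH:7][cH:8]1>>C[C@@H:4]1[C-:9]=C(N)[NH:7][CH+:8]1` is the first reaction, and `C[c:11]1[nH][c:3](N)[cH:5][c:13]1O>>C[C:11]12N[C@@:3]1(N)[CH:5]=[C:13]2O` is the second reaction. Between the hydrogen shift from carbon to carbon on a methylated aminopyrrole and the closure of a carbon-carbon bond across the ring of a hydroxylated one, how close do the two barriers lie in electronic energy, and which is the higher one in free energy?

I start with the first reaction and read its reactant, `C[c:4]1[cH:9]c(N)[nH:7][cH:8]1`. It is a pyrrole. The ring has five members, four carbons and one nitrogen. I walk round it atom by atom. C4 carries the methyl group. C9 is its neighbour and carries H9. Then comes the carbon that holds the amino group. Then N7, the ring nitrogen, with a hydrogen of its own. Then C8, a carbon with one hydrogen, and C8 is joined back to C4. The walk is closed.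

I count the bonds to hydrogen before I go on. Three in the methyl group. One on C9. Two in the amino group. One on N7. One on C8. Eight.

Now the change. H9 leaves C9 and lands on the neighbouring C4. C9-H9 breaks. C4-H9 forms. One bond forms and one breaks, and the same hydrogen is in both. I read the product, `C[C@@H:4]1[C-:9]=C(N)[NH:7][CH+:8]1`. C4 now has four single bonds: to the methyl group, to the former H9, to C9 and to C8. The drawing marks it as a stereocentre. C4-C8 drops to a single bond. C9 has given up its hydrogen. The drawing gives C9 a negative formal charge and keeps its double bond to the carbon that holds the amino group. C8 keeps its hydrogen and is drawn with a positive formal charge, beside N7. The ring itself stays closed, with five atoms still. What is new at the end: a saturated ring carbon, and a pair of opposite formal charges that the reactant did not have.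

I turn to the second reaction. Its reactant is `C[c:11]1[nH][c:3](N)[cH:5][c:13]1O`. Again a pyrrole, again five ring atoms, one of them a nitrogen with a hydrogen. C11 is bonded to that nitrogen and carries the methyl group. C3 is bonded to the nitrogen on its other side and carries the amino group. C5 is joined to C3 and has one hydrogen. C13 bears the hydroxyl group and links C5 to C11.

Again I count the bonds to hydrogen. Three in the methyl group. One on the ring nitrogen. Two in the amino group. One on C5. One in the hydroxyl group. Eight again.

Now the change here. C3 and C11 are the two carbons that flank the nitrogen. In the reactant they are not bonded to each other. C3-C11 forms. One bond forms and none breaks. The double bonds of the ring move to make room. C13-C11 drops to a single bond. C3-C5 drops to a single bond. C13-C5 rises to a double bond. I read the product, `C[C:11]12N[C@@:3]1(N)[CH:5]=[C:13]2O`. The new bond divides the old ring in two. On one side stands a three-membered ring that holds the nitrogen. On the other side stands a four-membered ring of carbons with one double bond. C3 and C11 each have four single bonds now, and each belongs to both rings. The hydroxyl group stays on C13, which is one end of the remaining double bond. The drawing shows no formal charge anywhere. Every hydrogen stays on the atom that held it at the start.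

I set the two drawings side by side. Alike: each starts from a pyrrole with a methyl group, with an amino group on a carbon bonded to the ring nitrogen, and with eight bonds to hydrogen. Each keeps all its atoms in one piece of connected structure. Unlike: the hydroxyl group is there in the second reaction alone. In the first reaction one ring carbon stands between the nitrogen and the carbon with the methyl group; in the second reaction that carbon is bonded to the nitrogen. The first reaction ends with one ring and two drawn charges. The second reaction ends with two fused rings and no drawn charge.

Reading the two lists of changing bonds, in the first reaction a hydrogen is among the atoms whose bonds form or break, in the second reaction none is; both start from one molecule and end as one.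

Each barrier is counted from the minimum at the reactant end of the path; all stand at ωB97M-V/def2-TZVP on geometries from B3LYP-D3(BJ)/def2-SVP in the gas phase. Temperature 298.15 K; zero-point and thermal terms from a frequency calculation at B3LYP-D3(BJ)/def2-SVP. For the first reaction, in kcal/mol: 80.1 in electronic energy, 77.5 with zero-point energy, 77.2 as an enthalpy, 78.1 as a free energy (harmonic, 1 atm), 77.9 as a free energy (low modes after Grimme, 1 M). From electronic energy to free energy, the second reaction's barrier in kcal/mol reads 81.1 (electronic energy), 79.5 (zero-point energy added), 78.7 (enthalpy), 80.9 (free energy, harmonic, 1 atm), 80.6 (free energy, low modes after Grimme, 1 M). A move of the standard state from 1 atm to 1 M changes neither free-energy barrier: one species goes in and one saddle point comes out in each reaction. The low modes' treatment after Grimme moves the first reaction's barrier by -0.2 and the second's by -0.3 kcal/mol in the last step, apart from the standard state.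

With the hydrogen shift set beside the ring closure, in electronic energy the two barriers lie within 1.0 kcal/mol of each other; in free energy (low modes after Grimme, 1 M) the second reaction's is the higher by 2.7 kcal/mol. For the move of H9 from C9 to C4, -2.6 kcal/mol is the first reaction's zero-point step; the 830 reactions from one molecule, where a hydrogen goes from carbon to carbon, have a median of -3.7, with the first tenth at -5.2 and the last at -2.7 kcal/mol: it lies above the last. In the closure of C3 onto C11, where every hydrogen keeps its partner, the second reaction's zero-point step, -1.6 kcal/mol, lies between the first and the last tenth of the 5,257 reactions from one molecule with no hydrogen among the atoms whose bonds form or break: median -1.9, first and last tenth -3.3 and -0.8 kcal/mol. Side by side, shift and closure: with zero-point energy the first reaction's barrier changes by -2.6 and the second reaction's by -1.6 kcal/mol: the lower step, by 1.0 kcal/mol, is the first reaction's. Now back to my count of bonds to hydrogen on each pyrrole: above 2,500 cm-1 the first reaction has eight modes in the reactant and seven at the saddle point, the second eight and eight; in both the first count equals the number of bonds to hydrogen atoms; the first reaction has one such mode fewer at its saddle point and one bond to hydrogen that breaks, C9-H9; the second reaction has none fewer and none that breaks. C9-H9 breaks in the shift, and of the two zero-point steps the modes above 2,500 cm-1 give -4.7 in the first reaction and -0.7 kcal/mol in the second, 4.0 kcal/mol apart, the lower in the first reaction; all other modes together give +2.1 in the first and -0.9 kcal/mol in the second. My pair is one hydrogen shift and one ring closure; in this pair, as in 79 of 100 of its kind, the lower zero-point step is that of the reaction with a hydrogen among the atoms whose bonds form or break. The modes above 2,500 cm-1 are the stretches of the bonds to hydrogen; in the first reaction the hydrogen whose bond breaks has no such stretch at the saddle point, and that stretch's zero-point energy comes off the barrier.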